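Start at the reactant end of the path, where nothing has moved yet and the two molecules are still as drawn on the left of this scheme: `O=[N+]([O-])c1ccc([C:9]#[N+:3][CH2-:7])cc1.c1cc([C:8]#[CH:5])co1>>O=[N+]([O-])c1ccc([C:9]2=[N:3][CH2:7][CH:5]=[C:8]2c2ccoc2)cc1`.

As drawn, from left to right, this step is a 1,3-dipolar cycloaddition of a nitrile ylide to an alkyne.

I read the left side atom by atom, the way I read any substrate on a reaction plan. The ylide, `O=[N+]([O-])c1ccc([C:9]#[N+:3][CH2-:7])cc1`, is a chain of three atoms: C9, N3 and C7. C9 is triple-bonded to N3, and N3 carries the formal plus charge. C7 is a methylene end with the formal minus charge, joined to N3 by a single bond. C9 carries a benzene ring, and that ring has a nitro group para to C9. C7 bears two hydrogens and no other group.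

The alkyne, `c1cc([C:8]#[CH:5])co1`, is a terminal one. C5 is the end carbon and bears one hydrogen. C8 is its triple-bonded neighbour and sits directly on a furan ring, at a ring carbon with no bond to the ring oxygen. So each partner brings two carbons to the job: C9 and C7 from the ylide, C8 and C5 from the alkyne.

Now the right side, `O=[N+]([O-])c1ccc([C:9]2=[N:3][CH2:7][CH:5]=[C:8]2c2ccoc2)cc1`. The new bond C9-C8 forms between the carbon bearing the benzene ring and the carbon bearing the furan ring. The new bond C7-C5 forms between the methylene end and the hydrogen-bearing end of the alkyne. C8-C5, triple in the alkyne, is drawn double in the product. C9 and N3 are drawn with a double bond between them, and the two formal charges of the ylide are gone. The product has a five-membered ring, closed through C9, N3, C7, C5 and C8. The benzene ring and the furan ring end up on neighbouring ring carbons, C9 and C8. C7 is still a methylene, now between N3 and C5, and C5 keeps its hydrogen. The nitro group and the furan ring are drawn unchanged on both sides.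

Energies are electronic, at B3LYP-D3(BJ)/def2-SVP in the gas phase, counted from the complex of the two partners; how far a bond has come means the share made of its change in Wiberg bond order between the path's two ends.

This step's barrier is 12.9 kcal/mol and its reaction energy -82.1 kcal/mol.

The saddle point has C9-C8 at 2.58 Å (bond order 0.13) and C7-C5 at 2.35 Å (bond order 0.26).

19%: so far, on the mean, the two forming bonds have come at the saddle point; over 69 steps of the class, computed alike, the median is 17%, and the middle eight tenths run from 15% to 20%: this step lies at the upper edge of that span, within a point of its end.

Halved at the median of their reaction energies, -89.7 kcal/mol, these steps show a median of 16% at the saddle points of the more downhill half and of 19% in the other half: in this class the bonds have come less far at the saddle points of the more downhill steps; this step is of the less downhill half.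

Three classes computed alike, in the order of their median reaction energies, each with that median and with the median of how far the bonds have come at its saddle points: this step's class, 69 steps: -89.7 kcal/mol, 17%; a transfer of two hydrogens from an amine borane to a carbonyl group, 151 steps: -16.4 kcal/mol, 38%; a ring opening of an aziridine to an azomethine ylide, 51 steps: -1.2 kcal/mol, 58%.

A next step of this step's class has 3 points to allow for around the class's median: eight of ten or more of its steps keep within that; less far the more downhill that next step is. On the same geometries the more reliable ωB97M-V/def2-TZVP gives this step a reaction energy of -89.3 kcal/mol. At ωB97M-V/def2-TZVP the median reaction energy for this step's class would be about -95 kcal/mol in place of -89.7 kcal/mol. At ωB97M-V/def2-TZVP the median reaction energy for the ring opening of an aziridine to an azomethine ylide would be about +7 kcal/mol in place of -1.2 kcal/mol, so over half of the steps counted for it are uphill, not downhill.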